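`C1CN(C([N:8]2[CH2:2][CH2:5][NH:6][CH2:7][CH2:3]2)=CC(/C=C/C2C(C)(CCCC=2C)C)=[O:4])CCN1`

A cyclohexene ring bearing methyl groups is joined through an open carbon chain to a pair of piperazine rings. The chain runs from the ring through an alkene to a ketone with oxygen O4, then through a further alkene, whose far carbon holds both piperazines by their nitrogen atoms: `C1CN(C([N:8]2[CH2:2][CH2:5][NH:6][CH2:7][CH2:3]2)=CC(/C=C/C2C(C)(CCCC=2C)C)=[O:4])CCN1`.

What happens here is a piperazine ring leaving its chair. The ring in motion is C2-C5-N6-C7-C3-N8, and N8 ties it to the alkene carbon. Across the ring, N6 carries H6 and no other substituent. C2 and C3 flank N8, while C5 and C7 flank N6, and all four are methylene carbons. The unlabelled piperazine sits beside this ring on the same alkene carbon, and the path from N8 to O4 runs through the alkene and the ketone carbon. The neural network potential OrbMol v2 provided both energies and geometries.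

The drawing leaves several matters open. Which forms does the ring occupy at the two ends of the path? How deep is the pucker along the way? Does N8 stay pyramidal as the ring folds? Does H6 come toward O4? How much energy does the fold cost?

A chair lies at the start and a boat-like form at the end. In the chair, H6 on N6 is axial. The ring's puckering amplitude goes from 0.54 Å in the chair to 0.52 Å at the saddle and to 0.70 Å in the boat-like form. In the chair the total of the bond angles around N8 is about 355°, at the transition state 355°, in the boat-like form about 360°. In the chair H6···O4 is 4.7 Å, at the transition state 2.4 Å, in the boat-like form 2.3 Å. The potential was built to copy ωB97M-V in def2-TZVPD. Energies are compared across the same three points of the path. The measure is gas-phase electronic energy, from the starting form. The ring crosses a barrier of 8.4 kcal/mol. A single starting conformer lies behind the barrier. The second minimum sits 3.2 kcal/mol above the first, and the boat-like form faces 5.2 kcal/mol for the reverse step. Other ways out of this chair, and the other chair, were not computed.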